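`C[B:9](C)[CH2:5]/[CH:4]=[CH:2]/c1cccc(C#N)c1`

Student: What happens to the boron in this allylboron compound, and how high is the climb?

Tutor: Let us read the drawing before any number. B9 carries two methyl groups and sits on C5, a methylene end. C5 is joined to C4, and C4 is double-bonded to C2, which carries a hydrogen and the aryl ring with its cyano group in the meta position. Here is the step as drawn: `C[B:9](C)[CH2:5]/[CH:4]=[CH:2]/c1cccc(C#N)c1>>C[B:9](C)[C@H:2](c1cccc(C#N)c1)[CH:4]=[CH2:5]`. On the right, B9 sits on C2, which keeps the aryl ring, and C5 is the methylene end of the alkene. So B9-C2 forms and B9-C5 breaks, while C5-C4 rises to a double bond and C4-C2 drops to a single bond. The step drawn here, read from left to right, is a 1,3-borotropic shift of an allylboron compound.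

Here is what the forecaster reasoned from the structures alone, with no number in hand. The forecaster reasoned that the empty orbital on boron would overlap the alkene, and that B9-C2 would begin to form while B9-C5 was still present. It expected B9-C2 to change before B9-C5. It pictured boron bridging C2 and C5 at one saddle point with no intermediate, and it expected one stage. The forecaster argued that conjugation between the ring and the alkene would stabilise the reactant, and that the product would lose it. It thought the meta cyano group would leave the ring less able to stabilise partial positive character at C2. The forecaster concluded that both effects would push the step uphill and would make the transition state late. It judged that the lost conjugation and the weakened ring would raise the barrier.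

Now to the calculation. What follows is electronic energy at B3LYP-D3(BJ)/def2-SVP in the gas phase wherever nothing else is named, with each barrier counted from the minimum at the reactant end of the path. By bond order is meant the Wiberg bond order in the IAO basis. Take the two bonds at boron, B9-C2 and B9-C5: at 1% of the stretch of the path in which the bonds change the electronic energy at B3LYP-D3(BJ)/def2-SVP in the gas phase is 3.8 kcal/mol above the minimum at the reactant end of the path, with B9-C2 at 2.72 Å (bond order 0.10), B9-C5 at 1.60 Å (0.92).

Where does the transition state lie? The transition state lies at 65% of the stretch of the path in which the bonds change. The blind forecast that the transition state would be late does not hold: judged by how far the bond changes have come, the transition state is central. The climb to it amounts to a barrier in electronic energy above the minimum at the reactant end of the path at B3LYP-D3(BJ)/def2-SVP in the gas phase that comes to 16.1 kcal/mol. Beside it stands a barrier in electronic energy above the minimum at the reactant end of the path at ωB97M-V/def2-TZVP//B3LYP-D3(BJ)/def2-SVP in the gas phase that comes to 12.9 kcal/mol. On the height of that climb, the blind forecast of 18.0 kcal/mol for the barrier in electronic energy above the minimum at the reactant end of the path at B3LYP-D3(BJ)/def2-SVP in the gas phase was 1.9 kcal/mol too high, which counts as a hit. As for the course of the path, the blind forecast that the path would run in one stage holds: the path runs in one stage.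

And do B9-C2 and B9-C5 change together or one after the other? B9-C2 reaches half of its change at 57% of the stretch of the path in which the bonds change, and B9-C5 reaches half of its change at 64% of that stretch. The blind forecast that B9-C2 would change before B9-C5 along the path has the numbers leaning in its favour: they put B9-C2 ahead, though not by enough on every measure for a firm call.

Look again at B9-C2 and B9-C5: at 99% of the stretch of the path in which the bonds change the electronic energy at B3LYP-D3(BJ)/def2-SVP in the gas phase is 8.7 kcal/mol above the minimum at the reactant end of the path, with B9-C2 at 1.61 Å (bond order 0.88), B9-C5 at 2.67 Å (0.12). At 99% of that stretch the path is not yet at its end: the energy there lies 3.2 kcal/mol above the minimum at the product end of the path. The step carries a 5.5 kcal/mol reaction energy in electronic energy between the minima at the two ends of the path at B3LYP-D3(BJ)/def2-SVP in the gas phase.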